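`COC(=O)[C@@:1]12[C@H]([Se]C)C[C@@H:3]([CH:5]=[N:2]1)[N:7]=[N:4]2`

Let us start at the two bridgeheads of this bicycle. C1 carries the ester group, and the ring carbon next to it carries the methylseleno group. C1 is bonded to N2 and to N4. The other bridgehead, C3, is bonded to N7, to C5 and to a methylene group. C5 is drawn double to N2, and N4 and N7 are joined by a double bond that spans the bridgeheads. We write the step on the board: `COC(=O)[C@@:1]12[C@H]([Se]C)C[C@@H:3]([CH:5]=[N:2]1)[N:7]=[N:4]2>>COC(=O)[C:1]1=[N:2][CH:5]=[CH:3]C[C@H]1[Se]C.[N:7]#[N:4]`.

The step drawn here, read from left to right, is a retro-Diels-Alder loss of dinitrogen from the bicyclic adduct of an azine and an alkene.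

Reading across, C1-N4 and N7-C3 break, and N4 and N7 leave as dinitrogen. In the ring that remains, C1-N2 rises to a double bond, C3-C5 rises to a double bond and C5-N2 drops to a single bond.

From the structures one would expect both bridgehead bonds to lengthen in concert. The forecaster reasoned that the barrier would be set by the stabilisation from the forming diene system. It judged that stabilisation to be good here. The ester group on C1 should lower the barrier slightly further. It expected a barrier typical of extrusions that release dinitrogen and give a conjugated product. The forecaster expected a downhill step. It reasoned that the triple bond formed would be far stronger than the bonds lost. The remaining ring should also gain conjugation.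

Now we need energies: what follows is electronic energy at ωB97M-V/def2-TZVP on geometries from B3LYP-D3(BJ)/def2-SVP in the gas phase, with each barrier counted from the reactant at its lowest located minimum, wherever nothing else is named. The calculation gives a barrier of 11.8 kcal/mol at ωB97M-V/def2-TZVP//B3LYP-D3(BJ)/def2-SVP in the gas phase, in electronic energy, above the reactant at its lowest located minimum. The blind forecast of 28.0 kcal/mol for the barrier in electronic energy above the reactant at its lowest located minimum at ωB97M-V/def2-TZVP//B3LYP-D3(BJ)/def2-SVP in the gas phase was 16.2 kcal/mol too high.

From where do we count? The reactant here is one molecule. Our count can also start at the reactant end of the path, which gives a barrier of 11.8 kcal/mol at ωB97M-V/def2-TZVP//B3LYP-D3(BJ)/def2-SVP in the gas phase, in electronic energy, above the minimum at the reactant end of the path.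

Now we keep the structures and change the method. One set of structures, the saddle point and the minima on both sides as optimised at B3LYP-D3(BJ)/def2-SVP, gives a barrier in electronic energy above the reactant at its lowest located minimum in the gas phase of 8.8 kcal/mol at B3LYP-D3(BJ)/def2-SVP, 7.0 kcal/mol at B3LYP/6-31G(d), 11.5 kcal/mol at M06-2X/6-31G(d), 12.4 kcal/mol at PBE0-D3(BJ)/def2-SVP and 11.8 kcal/mol at ωB97M-V/def2-TZVP. Let us take the shifts one by one. To begin with, from B3LYP-D3(BJ)/def2-SVP to B3LYP/6-31G(d)//B3LYP-D3(BJ)/def2-SVP the barrier, counted from the reactant at its lowest located minimum, falls by 1.8 kcal/mol; both barriers are in electronic energy in the gas phase. Next, from B3LYP-D3(BJ)/def2-SVP to M06-2X/6-31G(d)//B3LYP-D3(BJ)/def2-SVP the barrier, counted from the reactant at its lowest located minimum, rises by 2.7 kcal/mol; both barriers are in electronic energy in the gas phase. Finally, from B3LYP-D3(BJ)/def2-SVP to PBE0-D3(BJ)/def2-SVP//B3LYP-D3(BJ)/def2-SVP the barrier, counted from the reactant at its lowest located minimum, rises by 3.6 kcal/mol; both barriers are in electronic energy in the gas phase.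

Where does the step lead? The path ends with a reaction energy of -41.1 kcal/mol at ωB97M-V/def2-TZVP//B3LYP-D3(BJ)/def2-SVP in the gas phase, in electronic energy, between the minima at the two ends of the path. We also note a reaction energy of -41.3 kcal/mol at B3LYP-D3(BJ)/def2-SVP in the gas phase, in electronic energy, between the minima at the two ends of the path. And we write down a reaction energy of -39.0 kcal/mol at ωB97M-V/def2-TZVP//B3LYP-D3(BJ)/def2-SVP in the gas phase, in electronic energy, between the separate, relaxed molecules of the two sides. The blind forecast of -40.0 kcal/mol for the reaction energy in electronic energy between the separate, relaxed molecules of the two sides at ωB97M-V/def2-TZVP//B3LYP-D3(BJ)/def2-SVP in the gas phase was 1.0 kcal/mol too low, which counts as a hit.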